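Which bonds have to be made and which broken in `C[C:9]#[N+:6][N-:2]/[C:5](C)=[N:8]/C1OCCO1>>C[c:9]1[n:6][n:2][c:5](C)[n:8]1C1OCCO1`? Before trusting any number, read the drawing with care. One bond has to be made: C9-N8 forms, and it joins the carbon bearing one methyl group to the nitrogen bearing the dioxolane ring. Nothing has to be broken outright, because each atom of the chain stays attached to its neighbour. In a Kekulé drawing of the product, C5-N8 drops to a single bond and N2-C5 rises to a double bond. C9-N6 is drawn as a triple bond in the reactant and is a ring bond in the product. The plus on N6 and the minus on N2 are gone from the product as drawn. The product holds a new five-membered ring, with three nitrogen atoms and two carbon atoms.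

The step drawn here, read from left to right, is a ring closure of an N-imidoyl nitrile imine to a 4H-1,2,4-triazole.

The saddle point and the minima on both sides were optimised at B3LYP-D3(BJ)/def2-SVP in the gas phase, and every further level here is a single point on those structures. That leaves three things to ask. How high is the barrier at the level of the geometries? What do the further levels make of this one saddle point? And how large is each shift against the geometry's own level?

Energies are given in electronic energy at B3LYP-D3(BJ)/def2-SVP in the gas phase, unless something else is named, and a barrier is counted from the reactant at its lowest located minimum. The calculation gives a barrier of 4.3 kcal/mol in electronic energy above the reactant at its lowest located minimum at B3LYP-D3(BJ)/def2-SVP in the gas phase. Can that figure be quoted alone? A sceptic wants to see the barrier at each further level first. What happens if the dispersion term is taken away and the basis set is kept? On the same geometries the answer is a barrier of 5.8 kcal/mol in electronic energy above the reactant at its lowest located minimum at B3LYP/def2-SVP//B3LYP-D3(BJ)/def2-SVP in the gas phase. A change of basis set, with the dispersion term kept, is the next case, and it brings a barrier of 3.4 kcal/mol in electronic energy above the reactant at its lowest located minimum at B3LYP-D3(BJ)/6-31G(d)//B3LYP-D3(BJ)/def2-SVP in the gas phase. Then comes a different functional, with the dispersion term and the basis set of the geometries, which brings a barrier of 4.4 kcal/mol in electronic energy above the reactant at its lowest located minimum at PBE0-D3(BJ)/def2-SVP//B3LYP-D3(BJ)/def2-SVP in the gas phase.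

Now the step as a whole, from one end to the other, which is a separate question from the barrier. The level of the geometries yields a reaction energy of -52.8 kcal/mol in electronic energy between the separate, relaxed molecules of the two sides at B3LYP-D3(BJ)/def2-SVP in the gas phase. With the dispersion term taken away, the same geometries yield a reaction energy of -49.5 kcal/mol in electronic energy between the separate, relaxed molecules of the two sides at B3LYP/def2-SVP//B3LYP-D3(BJ)/def2-SVP in the gas phase. The change of basis set brings a reaction energy of -55.2 kcal/mol in electronic energy between the separate, relaxed molecules of the two sides at B3LYP-D3(BJ)/6-31G(d)//B3LYP-D3(BJ)/def2-SVP in the gas phase. The change of functional brings a reaction energy of -57.8 kcal/mol in electronic energy between the separate, relaxed molecules of the two sides at PBE0-D3(BJ)/def2-SVP//B3LYP-D3(BJ)/def2-SVP in the gas phase.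

How large is each shift in the barrier, and in which direction? Start with the dispersion term. At B3LYP-D3(BJ)/def2-SVP, in electronic energy, the D3(BJ) dispersion term lowers the barrier, counted from the reactant at its lowest located minimum, by 1.5 kcal/mol. Next is the basis set. Set against B3LYP-D3(BJ)/def2-SVP, B3LYP-D3(BJ)/6-31G(d)//B3LYP-D3(BJ)/def2-SVP moves the barrier, counted from the reactant at its lowest located minimum, by 0.9 kcal/mol, which counts as about the same, both in electronic energy in the gas phase. The functional remains. Set against B3LYP-D3(BJ)/def2-SVP, PBE0-D3(BJ)/def2-SVP//B3LYP-D3(BJ)/def2-SVP moves the barrier, counted from the reactant at its lowest located minimum, by 0.1 kcal/mol, which counts as about the same, both in electronic energy in the gas phase.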